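`FC(F)(F)[C+]([CH:5]=[CH2:7])/[CH:6]=[CH:9]/C(F)(F)F`

Start with what sits around the reacting atoms. The central cationic carbon carries a trifluoromethyl group and two unsaturated arms. One arm runs through C5 to C7, a bare methylene end with no substituent. The other runs through C6 to C9, and C9 bears a second trifluoromethyl group. Drawn out, the step is `FC(F)(F)[C+]([CH:5]=[CH2:7])/[CH:6]=[CH:9]/C(F)(F)F>>FC(F)(F)C1=[CH:6][C@H:9](C(F)(F)F)[CH2:7][CH+:5]1`. The step drawn here, read from left to right, is a 4 pi electrocyclic ring closure of a pentadienyl cation. C7 and C9 are the two chain ends, so C7-C9 is the new bond. C7-C5 drops to a single bond, C6-C9 drops to a single bond, and the bond between C6 and the central carbon rises to a double bond. The product as drawn is a five-membered ring. Its formal positive charge stands on C5.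

As a chemist planning around this cation, I want one height for that closure, yet the word barrier covers several numbers for a single saddle point. How high does the saddle point stand over the open cation? What happens to that height when the kind of energy changes, and what happens when the level changes? Where does the step land?

Before any figure, the ground rules: unless something else is named, an energy here is an electronic energy at ωB97M-V/def2-TZVP on geometries from B3LYP-D3(BJ)/def2-SVP in the gas phase, and a barrier is counted from the minimum at the reactant end of the path. On that footing the calculation arrives at a barrier in electronic energy above the minimum at the reactant end of the path at ωB97M-V/def2-TZVP//B3LYP-D3(BJ)/def2-SVP in the gas phase that comes to 3.0 kcal/mol.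

That is the bare electronic figure, the starting point for the rest. What happens once the vibrations are counted? Zero-point energy is the next stop, with a barrier in electronic energy with zero-point energy above the minimum at the reactant end of the path at ωB97M-V/def2-TZVP//B3LYP-D3(BJ)/def2-SVP in the gas phase that comes to 2.5 kcal/mol. Going from electronic energy to electronic energy with zero-point energy at B3LYP-D3(BJ)/def2-SVP in the gas phase moves the barrier, counted from the minimum at the reactant end of the path, by 0.5 kcal/mol, which counts as about the same.

The enthalpy of activation is the difference in heat content between the saddle point and the starting minimum, with vibrational and thermal terms included. For this saddle point the calculation has a barrier in enthalpy above the minimum at the reactant end of the path at ωB97M-V/def2-TZVP//B3LYP-D3(BJ)/def2-SVP in the gas phase that comes to 1.9 kcal/mol. Going from electronic energy to enthalpy at B3LYP-D3(BJ)/def2-SVP in the gas phase lowers the barrier, counted from the minimum at the reactant end of the path, by 1.1 kcal/mol.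

Free energy is the next kind, and it brings two further choices: how the low modes are handled and which standard state applies. The harmonic treatment yields a barrier in free energy (harmonic, 1 atm) above the minimum at the reactant end of the path at ωB97M-V/def2-TZVP//B3LYP-D3(BJ)/def2-SVP in the gas phase that comes to 2.9 kcal/mol. Going from electronic energy to free energy (harmonic, 1 atm) at B3LYP-D3(BJ)/def2-SVP in the gas phase moves the barrier, counted from the minimum at the reactant end of the path, by 0.1 kcal/mol, which counts as about the same. Swapping the treatment of the low modes leaves us with a barrier in free energy (low modes after Grimme, 1 atm) above the minimum at the reactant end of the path at ωB97M-V/def2-TZVP//B3LYP-D3(BJ)/def2-SVP in the gas phase that comes to 2.9 kcal/mol. Changing the standard state as well brings a barrier in free energy (low modes after Grimme, 1 M) above the minimum at the reactant end of the path at ωB97M-V/def2-TZVP//B3LYP-D3(BJ)/def2-SVP in the gas phase that comes to 2.9 kcal/mol. The harmonic treatment at that standard state carries a barrier in free energy (harmonic, 1 M) above the minimum at the reactant end of the path at ωB97M-V/def2-TZVP//B3LYP-D3(BJ)/def2-SVP in the gas phase that comes to 2.9 kcal/mol.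

Now keep the geometries and change the level. The barrier in electronic energy above the minimum at the reactant end of the path in the gas phase, always with the saddle point and the minima on both sides as optimised at B3LYP-D3(BJ)/def2-SVP, comes to 4.7 kcal/mol at B3LYP-D3(BJ)/def2-SVP, 5.8 kcal/mol at B3LYP/6-31G(d), 3.8 kcal/mol at M06-2X/6-311+G(d,p) and 3.0 kcal/mol at ωB97M-V/def2-TZVP. For one pair of these, in electronic energy in the gas phase, the change from B3LYP-D3(BJ)/def2-SVP to M06-2X/6-311+G(d,p)//B3LYP-D3(BJ)/def2-SVP moves the barrier, counted from the minimum at the reactant end of the path, by 0.9 kcal/mol, which counts as about the same.

Last comes the landing point of the step. The step has a reaction energy of -24.3 kcal/mol in electronic energy between the minima at the two ends of the path at B3LYP-D3(BJ)/def2-SVP in the gas phase. The step shows a reaction energy of -29.3 kcal/mol in electronic energy between the minima at the two ends of the path at ωB97M-V/def2-TZVP//B3LYP-D3(BJ)/def2-SVP in the gas phase.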